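`CO[C:7](=O)[C@@:2]1(C)[CH:4]=[CH:6][C:8](c2cccc(F)c2)=[CH:5]1`

Notes to self on what "the barrier" means for this one step.

Start with the drawing. The ring of the reactant has five carbons. C2 is the quaternary ring carbon: it carries a methyl group and the ester group, attached through its carbonyl carbon C7, and its ring neighbours are C4 and C5. C5 carries only hydrogen, and its other neighbour, C8, carries the fluorophenyl group.

The reaction as drawn: `CO[C:7](=O)[C@@:2]1(C)[CH:4]=[CH:6][C:8](c2cccc(F)c2)=[CH:5]1>>CO[C:7](=O)[C@H:5]1[C:2](C)=[CH:4][CH:6]=[C:8]1c1cccc(F)c1`.

As drawn, from left to right, this step is a [1,5]-sigmatropic shift of an acyl group around a cyclopentadiene ring.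

Reading the two sides against each other: C7-C5 forms and C7-C2 breaks. In the ring, C2-C4 and C8-C6 each rise to a double bond, while C5-C8 and C6-C4 each drop to a single bond. The product has hydrogen and the ester group on C5, the methyl group still on C2 and the fluorophenyl group still on C8. The ring has five carbons on both sides of the arrow.

Open questions: how high is the saddle point between these two structures, from where is that height counted, what happens to the number at other levels on the same geometries, and where does the step end?

Before any energy, the convention: what follows is electronic energy at ωB97M-V/def2-TZVP on geometries from B3LYP-D3(BJ)/def2-SVP in the gas phase wherever nothing else is named, with each barrier counted from the reactant at its lowest located minimum.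

On that footing the step has a barrier of 28.9 kcal/mol in electronic energy above the reactant at its lowest located minimum at ωB97M-V/def2-TZVP//B3LYP-D3(BJ)/def2-SVP in the gas phase.

Next, the starting point of the count. The path has its own reactant end, and from there the calculation puts the saddle point at a barrier of 28.9 kcal/mol in electronic energy above the minimum at the reactant end of the path at ωB97M-V/def2-TZVP//B3LYP-D3(BJ)/def2-SVP in the gas phase.

Now the level of theory, with the structures left alone. Keeping the structures of the saddle point and of the minima on both sides as B3LYP-D3(BJ)/def2-SVP gave them, the barrier in electronic energy above the reactant at its lowest located minimum in the gas phase is 26.3 kcal/mol at B3LYP-D3(BJ)/def2-SVP, 27.4 kcal/mol at B3LYP-D3(BJ)/def2-TZVP, 27.1 kcal/mol at M06-2X/def2-TZVP and 28.9 kcal/mol at ωB97M-V/def2-TZVP.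

The reference for the shifts is the level that produced the geometries. Within one functional, going from B3LYP-D3(BJ)/def2-SVP to B3LYP-D3(BJ)/def2-TZVP//B3LYP-D3(BJ)/def2-SVP, in electronic energy in the gas phase, raises the barrier, counted from the reactant at its lowest located minimum, by 1.1 kcal/mol. Changing the functional as well, going from B3LYP-D3(BJ)/def2-SVP to M06-2X/def2-TZVP//B3LYP-D3(BJ)/def2-SVP, in electronic energy in the gas phase, moves the barrier, counted from the reactant at its lowest located minimum, by 0.8 kcal/mol, which counts as about the same.

Finally, where the step leads.

The path has a -6.3 kcal/mol reaction energy in electronic energy between the minima at the two ends of the path at B3LYP-D3(BJ)/def2-SVP in the gas phase.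

The step shows a -4.5 kcal/mol reaction energy in electronic energy between the minima at the two ends of the path at ωB97M-V/def2-TZVP//B3LYP-D3(BJ)/def2-SVP in the gas phase.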